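In `[CH2:6]=[CH:1][CH2:2][B:9]1OCCO1` the boron atom B9 sits in a five-membered ring with two oxygens and carries an allyl group through C2, with C1 next along the chain and C6 as its terminal methylene. In `[O:4]=[CH:3]CF` the carbonyl carbon C3 bears one hydrogen and a fluoromethyl group, and O4 is its oxygen. Two new bonds join these partners: C6-C3 forms and B9-O4 forms, while C2-B9 breaks. In the same step C1-C2 rises to a double bond, C6-C1 drops to a single bond and O4-C3 drops to a single bond. Written for the boat path, the change is `C1CO[B:9]([CH2:2][CH:1]=[CH2:6])O1.FC[CH:3]=[O:4]>>FC[C@H:3]([CH2:6][CH:1]=[CH2:2])[O:4][B:9]1OCCO1`. The chair path makes and breaks the same bonds, with `C=CC[C@H](CF)OB1OCCO1` drawn as its product and `C=CC[C@@H](CF)OB1OCCO1` as that of the boat path. These are mirror images, and the hand drawn is arbitrary, since each path gives both enantiomers. The fork lies in the shape of the ring of six atoms that the reacting atoms form at the transition state: chair on one path, boat on the other.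

The forecaster reasoned that the chair shape would keep the partly made bonds staggered around the ring. The boat was expected to bring eclipsed ring atoms and to push the hydrogens on C6 and C2 toward those on C1 and C3. The fluoromethyl group and the boron ring were thought to act on the two shapes about equally. The forecaster concluded that the gap should come from the ring shape itself. The forecaster expected that the chair path would have the lower barrier, and it guessed a size for the gap.

Barriers are counted from the separated molecules; unless something else is named they are given in electronic energy, in the gas phase, at ωB97M-V/def2-TZVP//B3LYP-D3(BJ)/def2-SVP. On the order of the two paths, the blind forecast that the chair path would have the lower barrier holds: the barrier in electronic energy above the separated molecules at ωB97M-V/def2-TZVP//B3LYP-D3(BJ)/def2-SVP in the gas phase on the chair path, 3.5 kcal/mol, is lower than that on the boat path, 10.2 kcal/mol. The blind forecast of 6.0 kcal/mol for the gap by which the chair path would lie below the other, both barriers taken in electronic energy above the separated molecules at ωB97M-V/def2-TZVP//B3LYP-D3(BJ)/def2-SVP in the gas phase, came out 0.7 kcal/mol too small, which counts as a hit.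

The chair path is favoured over the boat path, of the paths computed. In figures, the barrier in electronic energy above the separated molecules at ωB97M-V/def2-TZVP//B3LYP-D3(BJ)/def2-SVP in the gas phase of the boat path lies 6.7 kcal/mol above that of the chair path. A second pair of barriers stands beside these: the barrier in electronic energy above the separated molecules at B3LYP-D3(BJ)/def2-SVP in the gas phase on the boat path, 3.6 kcal/mol, is higher than that on the chair path, -2.2 kcal/mol. Beyond the saddle points both paths arrive at their products, and the reaction energy in electronic energy between the separate, relaxed molecules of the two sides at ωB97M-V/def2-TZVP//B3LYP-D3(BJ)/def2-SVP in the gas phase on the chair path, -44.9 kcal/mol, and that on the boat path, -44.9 kcal/mol, are about the same.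

What distinguishes the two transition states can be asked bond by bond. By bond order is meant the Wiberg bond order in the IAO basis, at B3LYP-D3(BJ)/def2-SVP. The optimised chair structure has lengths of 2.37 Å for C6-C3 and 1.61 Å for B9-O4 and 1.68 Å for C2-B9 at the chair transition state. The optimised boat structure has lengths of 2.26 Å for C6-C3 and 1.54 Å for B9-O4 and 1.74 Å for C2-B9 at the boat transition state. How far has each bond come? For the new carbon-carbon bond, the share of its change in bond order that C6-C3 has made at the boat transition state, 31%, is larger than that at the chair transition state, 24%. For the new boron-oxygen bond, the share of its change in bond order that B9-O4 has made at the boat transition state, 61%, is larger than that at the chair transition state, 54%. For the breaking carbon-boron bond, the share of its change in bond order that C2-B9 has made at the boat transition state, 28%, is larger than that at the chair transition state, 21%.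

Each path can also be read on its own. Within the chair path, at the chair transition state, C6-C3 is less advanced than B9-O4, and at the chair transition state, B9-O4 is further along than C2-B9. Within the boat path, B9-O4 is further along than C6-C3 at the boat transition state, and at the boat transition state, B9-O4 is further along than C2-B9. As to where each saddle point lies along its path, the chair transition state is early, and the boat transition state is central.

Does the B9-O4 distance at the transition state go along with the barrier here?

In this pair the lower barrier in electronic energy above the separated molecules at ωB97M-V/def2-TZVP//B3LYP-D3(BJ)/def2-SVP in the gas phase goes with the longer B9-O4 distance at the transition state.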